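At first sight of `COC(=O)[C:3](C)=[N+:9]=[N-:1].C[C:6]#[C:4]c1ccoc1>>COC(=O)[C@@:3]1(C)[N:9]=[N:1][C:6](C)=[C:4]1c1ccoc1`, the forecaster thought of C3 and N1 as the two ends of a dipole that would add across the triple bond between C4 and C6.

As drawn, from left to right, this step is a 1,3-dipolar cycloaddition of a diazo compound to an alkyne.

Partner A is `COC(=O)[C:3](C)=[N+:9]=[N-:1]`, which bears N1, C3 and N9, and partner B is `C[C:6]#[C:4]c1ccoc1`, which bears C4 and C6. The ester group and a methyl group stand on C3, the furyl ring stands on C4, and a methyl group stands on C6. Two bonds form, C3-C4 and N1-C6, and a ring of five atoms closes. In that ring, C3-N9 drops to a single bond and C4-C6 drops to a double bond.

How high should the barrier be? The forecaster reasoned that the ester on C3 would withdraw electron density and lower the frontier orbitals of the dipole. To the forecaster, the furyl ring on C4 would raise the donor orbital of the alkyne. The partners should then be reasonably matched, with neither strongly activated. The forecaster expected the internal alkyne and the quaternary centre forming at C3 to add difficulty to the approach. From these points the forecaster inferred a figure for the barrier above the complex of the two partners.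

What should the two new bonds look like at the transition state? The forecaster reasoned that C3-C4 would be further advanced, since it would join the larger orbital coefficients on both fragments, a premise that is probably mistaken for the alkyne, where the furyl ring tends to put the larger coefficient on C6. To the forecaster, N1-C6 should stay behind, with a smaller coefficient on the terminal nitrogen and a methyl group on C6. The forecaster guessed a separate length for each bond from this reasoning.

Where should the transition state lie along the path? The forecaster reasoned from the strongly exothermic character of the step and from its barrier. It concluded that the transition state would be central.

Now the climb itself. The setting, unless another is named: electronic energy, ωB97M-V/def2-TZVP//B3LYP-D3(BJ)/def2-SVP, the gas phase, with a barrier measured from the complex of the two partners. The frontier orbitals of the two partners come first: the gap from the HOMO of partner A to the LUMO of partner B at B3LYP-D3(BJ)/def2-SVP, 6.1 eV, is larger than the gap from the HOMO of partner B to the LUMO of partner A at B3LYP-D3(BJ)/def2-SVP, 4.3 eV. Part of the climb is the cost of deforming the two molecules, and part of it comes back as they begin to bond. The 21.4 kcal/mol of electronic energy to distort partner A, the 13.0 kcal/mol of electronic energy to distort partner B and the electronic interaction energy of -19.0 kcal/mol between them add up to the barrier of 15.4 kcal/mol in electronic energy above the separated molecules at B3LYP-D3(BJ)/def2-SVP in the gas phase. For the complex as starting point, the calculation arrives at a barrier that comes to 27.1 kcal/mol above the complex of the two partners, in electronic energy at ωB97M-V/def2-TZVP//B3LYP-D3(BJ)/def2-SVP in the gas phase. The blind forecast of 20.0 kcal/mol for the barrier in electronic energy above the complex of the two partners at ωB97M-V/def2-TZVP//B3LYP-D3(BJ)/def2-SVP in the gas phase proved 7.1 kcal/mol too low. Over the whole path, the computed energy change is a -43.4 kcal/mol reaction energy between the minima at the two ends of the path, in electronic energy at ωB97M-V/def2-TZVP//B3LYP-D3(BJ)/def2-SVP in the gas phase.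

What of the carbon-carbon bond that closes the ring? The optimised saddle point has C3-C4 measuring 2.34 Å at the transition state. The forecast of 2.25 Å for C3-C4 proved 0.09 Å too short, which counts as a hit.

The nitrogen-carbon bond is the remaining distance to settle. Here the same structure shows N1-C6 measuring 2.13 Å. The forecast of 2.40 Å for N1-C6 proved 0.27 Å too long.

How far has the bonding moved at the saddle point? For this question, by bond order is meant the Wiberg bond order in the IAO basis, by charge the IAO charge, at B3LYP-D3(BJ)/def2-SVP. The new bonds stand at a C3-C4 bond order of 0.25 at the transition state and an N1-C6 bond order of 0.33. The old bonds of the two partners stand at a C3-N9 bond order of 1.23, a C4-C6 bond order of 2.39 and an N9-N1 bond order of 2.26. Between the two molecules, partner A has given up 0.04 e of charge at the transition state, and partner B has taken up 0.04 e of charge at the transition state. Measured against the product, C3-C4 has covered 26% of the way to its product bond order at the transition state, and N1-C6 has covered 30% of the way to its product bond order. By these measures N1-C6 is slightly ahead, so the guess that C3-C4 would be further advanced does not hold. On average the two forming bonds stand at 28% of their change in bond order. As to the place of the saddle point on the path, the blind forecast that the transition state would be central does not hold: the transition state is early.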